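`Fc1ccc([C@@:1]23O[C@@H:2]([CH:3]=[CH:5]2)[C:7](C(F)(F)F)=[C:6]3C(F)(F)F)cc1`

Which bonds have to be made and broken among the labelled atoms C1, C2, C3, C5, C6 and C7 in `Fc1ccc([C@@:1]23O[C@@H:2]([CH:3]=[CH:5]2)[C:7](C(F)(F)F)=[C:6]3C(F)(F)F)cc1>>Fc1ccc(-[c:1]2o[cH:2][c:7](C(F)(F)F)[c:6]2C(F)(F)F)cc1.[CH:5]#[CH:3]`?

As drawn, from left to right, this step is a retro-Diels-Alder loss of an alkyne from a 7-oxanorbornadiene to a furan.

What is the starting molecule? The reactant `Fc1ccc([C@:1]23[CH:5]=[CH:3][C@H:2](O2)[C:7](C(F)(F)F)=[C:6]3C(F)(F)F)cc1` is a bicycle with two bridgehead carbons, C1 and C2. Three links join these two atoms: the ring oxygen alone, the pair C5 and C3, and the pair C6 and C7. C3 and C5 are joined by a double bond, and so are C6 and C7. C1 is bonded to C5 and C6, and C2 is bonded to C3 and C7. The drawing therefore holds two five-membered rings that share the oxygen, and a six-membered ring of carbon atoms.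

What does each reacting atom carry? C1 bears a fluorophenyl group, with the fluorine para to the point of attachment. C2, the other bridgehead, bears a hydrogen. C6 and C7 each bear a trifluoromethyl group, so one of these groups stands next to the fluorophenyl group on C1, and the other stands next to the hydrogen on C2. C3 and C5 each bear one hydrogen and nothing else.

Which bonds break? Two do: C1-C5 and C2-C3. Each runs from a bridgehead to the bridge that carries only hydrogens. As drawn, no bond forms between atoms that were apart. The ring oxygen keeps its bonds to C1 and C2.

What becomes of the bonds that stay? C1-C6 rises to a double bond, and C7-C2 rises to a double bond. C6-C7 drops to a single bond. C3-C5 rises to a triple bond.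

What comes out at the far end? C3 and C5 leave with their hydrogens as the alkyne `C#C`. The oxygen, C1, C6, C7 and C2 remain as the five-membered ring of the furan `Fc1ccc(-[c:1]2o[cH:2][c:7](C(F)(F)F)[c:6]2C(F)(F)F)cc1`. This ring carries the fluorophenyl group on C1, a trifluoromethyl group on each of C6 and C7, and the hydrogen on C2.

Counted from the minimum at the reactant end of the path, the energies are electronic, at B3LYP-D3(BJ)/def2-SVP in the gas phase; how far a bond has come is measured by the share made of its change in Wiberg bond order from end to end of the path.

The step has a barrier of 33.9 kcal/mol and a reaction energy of +6.1 kcal/mol.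

The saddle point has C1-C5 at 2.20 Å (bond order 0.36) and C2-C3 at 2.06 Å (bond order 0.44).

At the saddle point the two breaking bonds have come 59% of their way on the mean; its class, 90 steps computed alike, has a median of 60%, with eight of ten from 59% to 62%: this step lies at the lower edge of that span, within a point of its end.

These steps split at their median reaction energy, +11.2 kcal/mol: the less uphill half has its saddle points at a median of 60%, the other half at 61%: within a point of each other: in this class the two halves do not part; this step is of the less uphill half.

Three classes, computed alike and ordered by their median reaction energies, each with that median and, behind it, the median of how far the bonds have come at its saddle points: a 1,3-dipolar cycloaddition of an azomethine ylide to an alkyne, 123 steps: -67.2 kcal/mol, 21%; a Wolff rearrangement, 90 steps: -23.2 kcal/mol, 40%; this step's class, 90 steps: +11.2 kcal/mol, 60%.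

On a next step of this step's class allow for 2 points to either side of the class's median: eight of ten or more of its steps lie within that. At the more reliable ωB97M-V/def2-TZVP the median reaction energy for the Wolff rearrangement would be about -33 kcal/mol in place of -23.2 kcal/mol.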